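Start with what sits on the reacting atoms. In `Cl[C:3](=[CH2:7])[CH:2]=[O:1]` the chlorine stands on C3, which is joined to the bare methylene end C7 by a double bond and to C2 by a single bond. C2 carries a hydrogen and is double-bonded to O1. The four atoms O1, C2, C3 and C7 thus form one chain with a reactive atom at each end. In `C[C:9](c1ccccc1)=[CH2:4]` the double bond joins two very different carbons: C9 carries a methyl group and a phenyl ring, while C4 is a bare methylene end.

Which ends can meet? Two bonds form in every case, and the chain ends C7 and O1 can take the two alkene carbons in two ways. One way joins C7 to C4 and O1 to C9, placing the substituted carbon at oxygen: `Cl[C:3](=[CH2:7])[CH:2]=[O:1].C[C:9](c1ccccc1)=[CH2:4]>>C[C@@:9]1(c2ccccc2)[O:1][CH:2]=[C:3](Cl)[CH2:7][CH2:4]1`. The other joins C7 to C9 and O1 to C4, placing the substituted carbon at the beta-carbon: `Cl[C:3](=[CH2:7])[CH:2]=[O:1].C[C:9](c1ccccc1)=[CH2:4]>>C[C@@:9]1(c2ccccc2)[CH2:7][C:3](Cl)=[CH:2][O:1][CH2:4]1`. In both, C2-O1, C3-C7 and C9-C4 drop to single bonds and C3-C2 rises to a double bond, and the reacting atoms form a ring of six atoms at the transition state. Each way has an endo and an exo path, named by the methyl group on C9. The two paths at oxygen lead to `C[C@]1(c2ccccc2)CCC(Cl)=CO1`. At the beta-carbon, the endo path leads to `C[C@]1(c2ccccc2)COC=C(Cl)C1` and the exo path to `C[C@@]1(c2ccccc2)COC=C(Cl)C1`. These are mirror images, and since the reactants are achiral, each path gives both.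

How should the four paths rank? The forecaster reasoned that the unsubstituted end C4 would be the carbon to bond to C7. It reasoned that C9 would carry the developing positive character with its phenyl and methyl groups and that O1 would close onto it. The forecaster argued that the other way round would need a new carbon-carbon bond at the quaternary carbon C9 and an attack of oxygen on the poor terminus C4. The forecaster expected that both paths at oxygen would have barriers clearly below both paths at the beta-carbon. The forecaster mistakenly thought that the phenyl ring would gain its contact with C2 and O1 in the endo arrangement; with the paths named by the methyl group, it is the exo arrangement that puts the phenyl ring over the chain. Within each pair the forecaster expected that endo would lie below exo.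

Unless the sentence names something else, read every energy as electronic energy at ωB97M-V/def2-TZVP on geometries from B3LYP-D3(BJ)/def2-SVP in the gas phase and every barrier as measured from the separated molecules. The blind forecast that the barriers would rise in the order the endo substituted carbon at oxygen path, the exo substituted carbon at oxygen path, the endo substituted carbon at beta-carbon path and the exo substituted carbon at beta-carbon path does not hold: in rising order of the barrier in electronic energy above the separated molecules at ωB97M-V/def2-TZVP//B3LYP-D3(BJ)/def2-SVP in the gas phase: the exo substituted carbon at oxygen path, 16.0 kcal/mol; the endo substituted carbon at oxygen path, 19.2 kcal/mol; the exo substituted carbon at beta-carbon path, 25.7 kcal/mol, and the endo substituted carbon at beta-carbon path, 26.1 kcal/mol, about the same.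

Where have the new bonds got to at each transition state? The bond orders are of Wiberg's kind, in the IAO basis and the charges are IAO charges, at B3LYP-D3(BJ)/def2-SVP. For the exo path at oxygen, C7-C4 has made 54% of its change in bond order at the transition state of the exo substituted carbon at oxygen path, and O1-C9 has made 11% of its change in bond order. C7-C4 is further along than O1-C9 at the transition state of the exo substituted carbon at oxygen path, and the transition state of the exo substituted carbon at oxygen path is early.

The endo path at oxygen makes C7-C4 and O1-C9 as well. Here C7-C4 has made 52% of its change in bond order at the transition state of the endo substituted carbon at oxygen path, and O1-C9 has made 12% of its change in bond order. C7-C4 is further along than O1-C9 at the transition state of the endo substituted carbon at oxygen path, and the transition state of the endo substituted carbon at oxygen path is early.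

The two paths at the beta-carbon make C7-C9 and O1-C4 in their place. On the exo path, C7-C9 has made 44% of its change in bond order at the transition state of the exo substituted carbon at beta-carbon path, and O1-C4 has made 42% of its change in bond order. On the endo path, C7-C9 has made 45% of its change in bond order at the transition state of the endo substituted carbon at beta-carbon path, and O1-C4 has made 41% of its change in bond order. The transition state of the exo substituted carbon at beta-carbon path is central, and the transition state of the endo substituted carbon at beta-carbon path is central.

What separates the two paths at oxygen, which share their bonds and their drawn product? The barrier in electronic energy above the separated molecules at ωB97M-V/def2-TZVP//B3LYP-D3(BJ)/def2-SVP in the gas phase of the exo substituted carbon at oxygen path lies 3.2 kcal/mol below that of the endo substituted carbon at oxygen path. The exo substituted carbon at oxygen path is favoured over the endo substituted carbon at oxygen path, of the paths computed. The same pair can be read a second way. The exo arrangement has a barrier of 6.4 kcal/mol in electronic energy above the separated molecules at B3LYP-D3(BJ)/def2-SVP in the gas phase on the exo substituted carbon at oxygen path. The endo arrangement has a barrier of 10.1 kcal/mol in electronic energy above the separated molecules at B3LYP-D3(BJ)/def2-SVP in the gas phase on the endo substituted carbon at oxygen path.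

And across the fork? The barrier in electronic energy above the separated molecules at ωB97M-V/def2-TZVP//B3LYP-D3(BJ)/def2-SVP in the gas phase of the exo substituted carbon at beta-carbon path lies 9.7 kcal/mol above that of the exo substituted carbon at oxygen path. Likewise, the barrier in electronic energy above the separated molecules at ωB97M-V/def2-TZVP//B3LYP-D3(BJ)/def2-SVP in the gas phase of the endo substituted carbon at beta-carbon path lies 10.1 kcal/mol above that of the exo substituted carbon at oxygen path.

What do the charges look like at the atoms of the ring? The exo path at oxygen has -0.26 e on C4 at the transition state of the exo substituted carbon at oxygen path and 0.10 e on C9. The exo path at the beta-carbon has 0.00 e on C9 at the transition state of the exo substituted carbon at beta-carbon path and -0.14 e on C4. For the carbonyl oxygen, in rising order of the charge on O1 at the transition state: the exo substituted carbon at oxygen path, -0.46 e, and the endo substituted carbon at oxygen path, -0.45 e, about the same; the endo substituted carbon at beta-carbon path, -0.40 e, and the exo substituted carbon at beta-carbon path, -0.40 e, about the same.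

Does the charge on O1 go along with the barrier?

Among the four paths, in every pair that differs in both, the lower barrier in electronic energy above the separated molecules at ωB97M-V/def2-TZVP//B3LYP-D3(BJ)/def2-SVP in the gas phase goes with the more negative charge on O1 at the transition state; in one further pair the barrier differs though that charge does not.

Now the reaction energies of the four paths. In rising order of the reaction energy in electronic energy between the separate, relaxed molecules of the two sides at ωB97M-V/def2-TZVP//B3LYP-D3(BJ)/def2-SVP in the gas phase: the endo substituted carbon at oxygen path, -34.2 kcal/mol, and the exo substituted carbon at oxygen path, -34.2 kcal/mol, about the same; the endo substituted carbon at beta-carbon path, -29.4 kcal/mol, and the exo substituted carbon at beta-carbon path, -28.9 kcal/mol, about the same. The gap between the mirror-image products of the paths at the beta-carbon can only come from the conformers computed.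

Does the reaction energy go along with the barrier?

Among the four paths, in every pair that differs in both, the lower barrier in electronic energy above the separated molecules at ωB97M-V/def2-TZVP//B3LYP-D3(BJ)/def2-SVP in the gas phase goes with the lower reaction energy between the separate, relaxed molecules of the two sides; in one further pair the barrier differs though the reaction energy does not.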